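The reactant end of the path comes first, where every bond stands as drawn on the left of this reaction: `C[S:5]C1CC1.Fc1c(F)c(F)c([C:4](=[O:7])[O:3][OH:9])c(F)c1F>>C[S@:5](C1CC1)=[O:9].Fc1c(F)c(F)c([C:4]([OH:7])=[O:3])c(F)c1F`.

As drawn, from left to right, this step is an oxidation of a sulfide or thiophene at sulfur by a peracid.

What is the sulfide? It is `C[S:5]C1CC1`, and its reacting atom is S5. Two carbon groups sit on S5: a methyl group and a cyclopropyl group, whose ring of three carbons is joined to S5 through one ring carbon. S5 bears no oxygen at this end of the path.

What is the peracid? It is `Fc1c(F)c(F)c([C:4](=[O:7])[O:3][OH:9])c(F)c1F`. Its reacting atoms form a chain: C4 carries O7 by a double bond and O3 by a single bond, O3 is bonded to O9, and O9 carries H9. The remaining group on C4 is a pentafluorophenyl group, a ring of six carbons with a fluorine atom on each of the five carbons that do not bear C4. Two of those fluorine atoms stand on the ring carbons next to the one bonded to C4.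

Which bonds form? Two do: S5-O9 forms, and H9-O7 forms.

Which bonds break? Two do: O9-O3 breaks, and O9-H9 breaks. So O9 passes to S5, and H9 passes to O7.

What becomes of the bonds at C4? O3-C4 rises to a double bond, and C4-O7 drops to a single bond. The bond from C4 to the ring stays as drawn.

What stands at the product end? One product is the sulfoxide `C[S@:5](C1CC1)=[O:9]`, in which S5 carries the methyl group, the cyclopropyl group and O9, drawn with a double bond. The other is the carboxylic acid `Fc1c(F)c(F)c([C:4]([OH:7])=[O:3])c(F)c1F`, in which C4 carries the pentafluorophenyl group, O3 by a double bond and O7 by a single bond, with the former H9 on O7. As drawn, all six bond changes belong to the same step.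

At B3LYP-D3(BJ)/def2-SVP in the gas phase: electronic energies, counted from the complex of the two partners; a bond's progress is the share made of its change in Wiberg bond order between the path's two ends. This step's barrier is 8.9 kcal/mol and its reaction energy -45.8 kcal/mol. The saddle point in numbers: S5-O9 2.28 Å (bond order 0.36), H9-O7 1.82 Å (bond order 0.09), O9-H9 0.99 Å (bond order 0.77) and O9-O3 1.74 Å (bond order 0.59).

The 74 steps of its class, computed alike, have a median of 26% for how far the four forming and breaking bonds have come at the saddle point, and eight of ten lie between 22% and 32%; here it is 18% on the mean: this step lies under the lower end of that span. Up to a reaction energy of -41.7 kcal/mol, their median, these steps make up the more downhill half, with saddle points at a median of 24%; the other half at 28%: in this class the bonds have come less far at the saddle points of the more downhill steps; this step is of the more downhill half. Three classes, computed alike and ordered by their median reaction energies, each with that median and, behind it, the median of how far the bonds have come at its saddle points: this step's own class, 74 steps: -41.7 kcal/mol, 26%; 90 steps of the kind a [3,3]-sigmatropic rearrangement of an allylic imidate to an amide (the Overman type): -19.1 kcal/mol, 45%; 697 steps of the kind an electrocyclic ring opening of a cyclobutenone to a vinylketene: -1.1 kcal/mol, 59%. Eight of ten or more of the steps of this step's class keep within 6 points of its median; allow for as much on a next step of the class; less far the more downhill that next step is. Oxidised sulfur needs a larger basis than def2-SVP. For steps of this kind the more reliable ωB97M-V/def2-TZVP puts the reaction energy about 10 kcal/mol lower than B3LYP-D3(BJ)/def2-SVP does, which would make it about -56 kcal/mol for this step. At ωB97M-V/def2-TZVP the median reaction energy for this step's class would be about -52 kcal/mol in place of -41.7 kcal/mol.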